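Take these structures the way the forecaster took them: `c1cncn1CCn1c(c2c(cccc2)n1)-c1onc(n1)[CH2:3][NH2:8].c1c2C(=O)[N:6](C(=O)c2ccc1)[O:9]>>c1(n(CCn2ccnc2)nc2c1cccc2)-c1nc([CH:3][NH2:8])no1.O=C1c2ccccc2C([N:6]1[OH:9])=O`. The forecaster pictured an electrophilic radical at O9 meeting a methylene carbon C3 with two radical-stabilising neighbours. Read left to right, the step is a hydrogen atom transfer to the phthalimide N-oxyl radical. The forecaster was shown the drawings, the bonds that change, the method and the questions, but no number.

So what should those neighbours do to C3-H3? The forecaster argued that the lone pair on N8 should donate into the half-filled orbital developing at C3. It reasoned that the oxadiazole ring should spread the spin through its carbon-nitrogen pi system. The C3-H3 bond should then be considerably weaker than an ordinary alkyl bond.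

What about the flow of charge? The forecaster expected electron density to move from the amine-bearing carbon to the oxyl oxygen at the transition state, and that should lower the barrier. Against that, the forecaster argued that the oxadiazole ring should reduce the donor ability of the amine. Full delocalisation should be only partly reached at the transition state. Next the forecaster assumed that the two partners should give up part of their binding at the transition state, which would add a little to the barrier. From all this the forecaster inferred a single figure for the barrier.

And the lengths, what should you look for there? The forecaster expected the step to be only slightly downhill, so it reasoned that H3 should sit near the centre between C3 and O9. The forecaster concluded that C3-H3 should be stretched and that H3-O9 should be nearly equal to it in length.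

Now you can open the calculation. Energies and geometries were computed with the neural network potential OrbMol v2. The potential mimics ωB97M-V with def2-TZVPD. Every electronic energy includes a correction from a small network trained on similar steps at the potential's target DFT level. The zero is the two partners' complex, in gas-phase electronic energy.

How high is the step, then? The calculation yields an activation barrier of 16.9 kcal/mol. The blind guess of 9.0 kcal/mol for the barrier turned out 7.9 kcal/mol too low. Seen as a whole, the step comes with a reaction energy of -3.3 kcal/mol, from one end of the path to the other, the products lying together as one complex. The barrier starts from one conformer and arrangement of the partners, and a lower one may exist.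

Turn now to the geometry, and take the breaking bond. You find a C3-H3 length of 1.10 Å at the reactant end of the path and C3-H3 at 1.28 Å at the saddle. The forecast of 1.27 Å for C3-H3 turned out 0.01 Å too short.

What do the neighbouring bonds do? On the carbon side you read N8-C3 at 1.45 Å at the reactant end of the path, N8-C3 at 1.40 Å at the saddle and N8-C3 at 1.36 Å at the path's product end. On the oxyl side the optimised structures have N6-O9 of length 1.25 Å in the path's first minimum, N6-O9 at 1.32 Å in the transition state and N6-O9 at 1.36 Å at the product end.

That leaves the forming bond. The calculation places H3-O9 at 0.97 Å at the product end of the path and H3-O9 at 1.32 Å in the transition structure. The guess of 1.26 Å for H3-O9 turned out 0.06 Å too short. Zero-point energy is left out of the electronic energies, while a hydrogen moves in this step.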